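What does the transition state of `FC(F)[CH2:8][OH:6].C[C:9](C)=[N:1]c1ccncc1>>FC(F)[CH:8]=[O:6].C[CH:9](C)[NH:1]c1ccncc1` look like, and what does it cost to reach it?

The forecaster reasoned that the charge would have to reorganise within the reacting atoms alone, with no metal or catalyst to help. The step drawn here, read from left to right, is an uncatalysed transfer of two hydrogens from an alcohol to an imine. Partner A is `[OH:6][CH2:8]C(F)F`, which bears H8, H6, O6 and C8, and partner B is `C[C:9](C)=[N:1]c1ccncc1`, which bears N1 and C9.

Read the structures first. C8 carries O6, H8 and a difluoromethyl group. C9 carries two methyl groups and is double-bonded to N1, and N1 carries the pyridyl ring. As drawn, H8-C8 breaks and H8-C9 forms, while O6-H6 breaks and H6-N1 forms. C8-O6 rises to a double bond and C9-N1 drops to a single bond.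

The forecaster expected the difluoromethyl group to pull electron density out of the carbon-hydrogen bond that must deliver H8, making C8 a poor hydride donor. It reasoned that the same group would destabilise the aldehyde that forms. The pyridyl ring should lower the basicity of N1 somewhat, and the two methyl groups should make C9 a slightly weaker acceptor. All of this was thought to push the barrier up. The forecaster concluded that the step should be uphill, with the aldehyde destabilised relative to the alcohol. It reasoned that an uphill step should have a transition state resembling the products. It judged that the transition state should be late, with H8 already closer to C9 than to C8. The breaking bond should be stretched well past its normal length, and the forming one should still be somewhat elongated.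

Now let us turn to the calculation. Here the level is PBE0-D3(BJ)/def2-SVP//B3LYP-D3(BJ)/def2-SVP in the gas phase, energies are told in electronic energy and a barrier is measured from the complex of the two partners, save where something else is named. The saddle point carries a single imaginary frequency of 694i cm-1, and along the path the bonds change in one stage.

Two heights describe the climb. The first is a barrier of 19.9 kcal/mol in electronic energy above the separated molecules at B3LYP-D3(BJ)/def2-SVP in the gas phase. The second is a barrier of 29.0 kcal/mol in electronic energy above the complex of the two partners at PBE0-D3(BJ)/def2-SVP//B3LYP-D3(BJ)/def2-SVP in the gas phase. The blind forecast of 36.0 kcal/mol for the barrier in electronic energy above the complex of the two partners at PBE0-D3(BJ)/def2-SVP//B3LYP-D3(BJ)/def2-SVP in the gas phase was 7.0 kcal/mol too high.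

What does the shape cost each partner? The electronic distortion energy of partner B at B3LYP-D3(BJ)/def2-SVP in the gas phase, 11.3 kcal/mol, is smaller than that of partner A, 84.6 kcal/mol. Between the two, the calculation has an electronic interaction energy of -76.1 kcal/mol between the two distorted partners at the transition state at B3LYP-D3(BJ)/def2-SVP in the gas phase.

Next come the bonds to H8. The optimised structure has an H8-C9 distance of 1.51 Å at the transition state. The forecast of 1.30 Å for H8-C9 was 0.21 Å too short.

At C8, the path starts from an H8-C8 distance of 1.11 Å at the reactant end of the path and reaches an H8-C8 distance of 1.26 Å at the transition state. The forecast of 1.42 Å for H8-C8 was 0.16 Å too long.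

H6 shows an H6-N1 distance of 1.09 Å and an O6-H6 distance of 1.52 Å.

To compare the bonds by strength of bonding, we need one convention: the charges are IAO charges and the bond orders are of Wiberg's kind, in the IAO basis, at B3LYP-D3(BJ)/def2-SVP. For the four bonds to hydrogen, the bond order of H8-C9 at the transition state, 0.32, is smaller than that of H6-N1, 0.69, and the bond order of O6-H6 at the transition state, 0.20, is smaller than that of H8-C8, 0.58. The two heavy-atom links show a C8-O6 bond order of 1.32 at the transition state and a C9-N1 bond order of 1.32. Across the pair of molecules, partner A has taken up 0.08 e of charge at the transition state, and partner B has given up 0.08 e of charge at the transition state.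

How far has each bond come? H8-C9 has covered 35% of the way to its product bond order at the transition state, and H8-C8 has covered 38% of the way to its product bond order. H6-N1 has covered 74% of the way to its product bond order, and O6-H6 has covered 75% of the way to its product bond order. On average the four forming and breaking bonds stand at 55% of their change in bond order, with a synchronicity of 0.77 at the transition state. The blind forecast that the transition state would be late does not hold: the transition state is central. On the same geometries the more reliable ωB97M-V/def2-TZVP gives this step a barrier of 37.4 kcal/mol above the complex of the two partners.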